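`C/[CH:7]=[N+:4](/C)[O-:9].C/[CH:5]=[CH:8]/C(F)(F)F>>C[C@@H:7]1[N:4](C)[O:9][C@@H:8](C(F)(F)F)[C@@H:5]1C`

`C/[CH:7]=[N+:4](/C)[O-:9].C/[CH:5]=[CH:8]/C>>C[C@H:7]1[N:4](C)[O:9][C@H:8](C)[C@H:5]1C`

As drawn, from left to right, either reaction is a 1,3-dipolar cycloaddition of a nitrone to an alkene.

The single change between the two reactions is the group on C8: the trifluoromethyl member has a trifluoromethyl group there, the methyl member a methyl group. Everything else is drawn alike, except that the product rings are drawn with opposite handedness; the hand is arbitrary, as each reaction gives both mirror images of its product. In both members the nitrone is the same molecule: C7 bears a methyl group and one hydrogen and is double-bonded to N4; N4 bears a methyl group and the formal positive charge; O9, singly bonded to N4, bears the formal negative charge. The alkene has a double bond between C5 and C8, with a methyl group on C5 and the varied group trans to it on C8. Two bonds form, C7-C5 and O9-C8. No bond breaks in the drawing. C7-N4 drops to a single bond, and C5-C8 drops to a single bond. The varied group sits directly on a reacting atom: C8 is the carbon that takes up the new bond to O9. Each product is a saturated ring of five atoms, running O9, N4, C7, C5, C8 and closing back on O9, with its formal charges gone. The ring keeps methyl groups on N4, C7 and C5, and C8 carries the trifluoromethyl group in the trifluoromethyl member's product and the methyl group in the methyl member's.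

Every barrier below is an electronic energy in the gas phase; one set of geometries, from B3LYP-D3(BJ)/def2-SVP, serves both levels; which barrier is the lower is said only for gaps over 1.0 kcal/mol; a barrier means, for both members, the height above the separated molecules.

The trifluoromethyl member comes to a barrier of 10.8 kcal/mol at B3LYP-D3(BJ)/def2-SVP, the methyl member to one of 14.3 kcal/mol: the two lie 3.5 kcal/mol apart, and the trifluoromethyl member has the lower barrier.

At ωB97M-V/def2-TZVP, the trifluoromethyl member has a barrier of 17.8 kcal/mol and the methyl member one of 20.4 kcal/mol; the trifluoromethyl member's is the lower by 2.6 kcal/mol.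

The change from B3LYP-D3(BJ)/def2-SVP to ωB97M-V/def2-TZVP moves the trifluoromethyl member's barrier by +7.0 kcal/mol and the methyl member's by +6.1 kcal/mol; the methyl member's barrier less the trifluoromethyl member's makes a gap of +3.5 kcal/mol before the change and of +2.6 kcal/mol after, a move of 0.9 kcal/mol.

Among 340 counted pairs that 432 reactions of the class form, a single barrier moves by a median of 5.3 kcal/mol, the gap of a pair by a median of 0.6 kcal/mol, signs left aside; eight of ten gaps stay within 1.0 kcal/mol; 249 of the pairs have a gap that is called at B3LYP-D3(BJ)/def2-SVP: at ωB97M-V/def2-TZVP the order is kept in 214 of these, turned round in 1 and too close to call in 34; this pair is one of those counted.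

When a further pair of the class is taken up, the gap at ωB97M-V/def2-TZVP is usually found within 1.0 kcal/mol of the gap at B3LYP-D3(BJ)/def2-SVP; the barriers themselves move at least twice as far: 5.3 kcal/mol in the median against 0.6 kcal/mol; these numbers leave aside how near either level comes to the truth.

This pair's gap moves by 0.9 kcal/mol, within the allowance of 1.0 kcal/mol; the pair's order holds: the trifluoromethyl member has the lower barrier at B3LYP-D3(BJ)/def2-SVP and at ωB97M-V/def2-TZVP.

How often such an estimate holds was counted on some computed cases of the class; for further cases it may hold less often.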